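Question: in the reaction `O=[c:9]1[o:8][c:6](-c2ccc(-c3ccco3)cc2)[n:1][s:5]1>>O=[C:9]=[O:8].c1coc(-c2ccc([C:6]#[N+:1][S-:5])cc2)c1`, which bonds change, what stands at the reacting atoms, and what barrier does the calculation give for the step?

C6 carries a benzene ring, and the para position of that benzene ring carries a furan ring, joined through the furan carbon next to the furan oxygen. C9 carries an exocyclic carbonyl oxygen. The step drawn here, read from left to right, is a loss of carbon dioxide from a 1,3,4-oxathiazol-2-one to a nitrile sulfide.

The reactant `O=[c:9]1[o:8][c:6](-c2ccc(-c3ccco3)cc2)[n:1][s:5]1` is a neutral five-membered ring, read round as C9, O8, C6, N1, S5 and back to C9. C6 has a single bond to O8, a double bond to N1 and a single bond to the benzene ring. N1 has a single bond to S5, and S5 has a single bond to C9. C9 is thus bonded to three heteroatoms: O8, S5 and the carbonyl oxygen.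

Two ring bonds break, C6-O8 and S5-C9, and these two lie on opposite sides of the ring. No new bond forms between atoms that were apart, and the ring opens into two fragments. One fragment holds C9, O8 and the carbonyl oxygen; there C9-O8 rises to a double bond, which gives `O=C=O`. The other fragment holds C6, N1, S5 and both outer rings; there C6-N1 rises to a triple bond, which gives `[S-:5][N+:1]#[C:6]c1ccc(-c2ccco2)cc1`. In this product N1 bears a formal positive charge, and S5, now a terminal atom bonded to N1 alone, bears a formal negative charge.

Barriers from the reactant at its lowest located minimum, in electronic energy, in the gas phase, on geometries optimised at B3LYP-D3(BJ)/def2-SVP.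

At B3LYP-D3(BJ)/def2-SVP this step's barrier is 33.5 kcal/mol, at B3LYP-D3(BJ)/def2-TZVP 32.9 kcal/mol: a move by -0.6 kcal/mol.

The 97 steps of its class computed alike show -0.6 kcal/mol in the median for that change, eight of ten between -0.8 kcal/mol and -0.3 kcal/mol: this step lies inside that span.

What to allow for on a next step of this class computed alike: 0.3 kcal/mol around the barrier at B3LYP-D3(BJ)/def2-SVP with the class's median added, as in eight of ten or more of these steps.

Tried on this step: 32.9 kcal/mol expected, 32.9 kcal/mol found at B3LYP-D3(BJ)/def2-TZVP: off by 0.0 kcal/mol, inside the allowance. With the geometries unchanged, a better level, ωB97M-V/def2-TZVP, gives this step a barrier of 41.3 kcal/mol.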